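Question: for the rearrangement `C[C:8](=O)[C@@:9](C)(N)[N:2]=[C:5]=N>>[H]/N=[C:5](\[N:2]=[C:9](\C)N)[C:8](C)=O`, what would one forecast from the structures alone for the barrier, for the two changing carbon-carbon distances and for the position of the transition state, and what does the calculation give?

The forecaster thought at once of an acetyl group shifting from one carbon to another. It pictured the acyl carbon bound partially to both carbons at the saddle point. The forecaster reasoned that a carbonyl carbon could accept and donate electron density at once, and it reasoned that this should make the shift easier than that of a plain alkyl group. The forecaster judged the central carbon of the cumulated unit to be electrophilic enough to welcome the incoming carbon. It thought that the amino group would stabilise positive character developing on the carbon that is left. Against this, the forecaster argued that a small ring would be costly, and it argued that a carbon-carbon bond should have to give before its replacement could pay for it. From these opposing reasons a barrier was guessed. On the geometry, the forecaster reasoned that a small cyclic array should force the two partial bonds to be of alike length, and it expected both to be stretched beyond a normal single bond. The forecaster concluded that the transition state would be central.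

Now the structures as drawn. In the reactant `C[C:8](=O)[C@@:9](C)(N)[N:2]=[C:5]=N` the acetyl carbon C8 is bonded to the quaternary carbon C9, which also carries a methyl group, an amino group and N2. N2 is doubly bonded to C5, and C5 is doubly bonded to a terminal nitrogen. In the product `[H]/N=[C:5](\[N:2]=[C:9](\C)N)[C:8](C)=O` C8 sits on C5. Between the two pictures C8-C9 breaks and C5-C8 forms. In the drawing C5-N2 drops to a single bond and C9-N2 rises to a double bond. The reacting atoms C8, C9, N2 and C5 form a ring of four atoms at the transition state.

For the geometry of that ring the calculation gives C8-C9 at 1.97 Å and C5-C8 at 1.89 Å at the transition state. A word on definitions comes next: bond orders are Wiberg bond orders in the IAO basis and charges are IAO charges, at B3LYP-D3(BJ)/def2-SVP on the data set's geometries. The two carbon-carbon contacts appear as C8-C9 with a bond order of 0.41 at the transition state and C5-C8 with a bond order of 0.40. The two bonds to nitrogen appear as C5-N2 with a bond order of 1.47 and C9-N2 with a bond order of 1.11. On the extent of change: C8-C9 stands at 54% of its change in bond order, and C5-C8 stands at 43% of its change in bond order. For the pair, the two forming and breaking bonds have made 49% of their change in bond order on average. The calculation also gives a charge of 0.37 e on C8, a charge of 0.22 e on C5 and a charge of 0.17 e on C9.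

The energies need a convention: barriers are counted from the reactant as the data set optimised it on its own; unless something else is named they are given in electronic energy, in the gas phase, at B3LYP-D3/TZVP. Bond orders and charges are ours, at B3LYP-D3(BJ)/def2-SVP on the geometries of the RGD1 data set; the energies are that set's own, at B3LYP-D3/TZVP; the set assigned the saddle point to this reaction with a trained classifier, and it reports no path followed from it at a DFT level. The data set lists this step in the opposite direction: the side told here as the reactant is the one that it lists as the product, and the barrier told here is counted from the data set's own energies of the saddle point and of that side. For the height of the saddle point the calculation gives a barrier of 76.5 kcal/mol in electronic energy at B3LYP-D3/TZVP in the gas phase (above the reactant as the data set optimised it on its own). Between the two sides it gives a reaction energy in electronic energy at B3LYP-D3/TZVP in the gas phase (between the molecules of the two sides, each as the data set optimised it on its own) that comes to -11.6 kcal/mol. For the way back it gives a reverse barrier of 88.0 kcal/mol in electronic energy at B3LYP-D3/TZVP in the gas phase (above the product as the data set optimised it on its own).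

The verdicts come item by item. On the breaking bond: the blind forecast of 1.95 Å for C8-C9 at the transition state came out 0.02 Å too short, which counts as a hit. On the forming bond: the forecast of 2.05 Å for C5-C8 came out 0.16 Å too long. On the position of the saddle point: the blind forecast that the transition state would be central holds: the transition state is central. On the barrier: the blind forecast of 32.0 kcal/mol for the barrier in electronic energy at B3LYP-D3/TZVP in the gas phase (above the reactant as the data set optimised it on its own) came out 44.5 kcal/mol too low.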